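How do I work out which way this fluorinated diene adds to this nitro alkene, and how high are the barriers?

Start with the drawings, because a lot can be read from them. The diene is `F[C:2]([CH:9]=[CH2:1])=[CH2:8]` and the alkene is `O=[N+]([O-])/[CH:4]=[CH:3]/C(F)(F)F`. Fluorine sits on C2, an inner carbon of the diene, and C2 carries the terminal carbon C8. The other inner carbon is C9, and it carries the terminal carbon C1. On the alkene, the nitro group sits on C4 and the trifluoromethyl group sits on C3, and the two groups stand trans across the C3-C4 double bond.

Now look at what has to happen. Two new bonds must form between the diene ends and the alkene carbons, and the reacting atoms form a ring of six atoms. The drawing leaves two ways to pair those ends. In the meta pairing, C1-C3 and C8-C4 form, as in `F[C:2]([CH:9]=[CH2:1])=[CH2:8].O=[N+]([O-])/[CH:4]=[CH:3]/C(F)(F)F>>O=[N+]([O-])[C@@H:4]1[CH2:8][C:2](F)=[CH:9][CH2:1][C@H:3]1C(F)(F)F`. In the para pairing, C1-C4 and C8-C3 form, as in `F[C:2]([CH:9]=[CH2:1])=[CH2:8].O=[N+]([O-])/[CH:4]=[CH:3]/C(F)(F)F>>O=[N+]([O-])[C@H:4]1[CH2:1][CH:9]=[C:2](F)[CH2:8][C@@H:3]1C(F)(F)F`. In the meta product, C8 alone separates the carbon bearing fluorine from the carbon bearing the nitro group, while two ring atoms separate them in the para product. Each pairing comes in an endo and an exo form, named with the nitro group as reference, which gives four paths in all: endo meta, exo meta, exo para and endo para.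

What would someone guess from the structures alone? The forecaster reasoned that the nitro group would leave the empty orbital of the alkene largest at C3. It reasoned that fluorine on C2 would act as a weak pi donor and would enlarge the occupied orbital at C8. The forecaster expected that the para pairing would give the best orbital match, and it expected that the meta pairings would cost energy for their mismatched atoms. The forecaster argued that endo would gain from overlap between the nitro group and the pi system of the diene. It thought that exo should lie above endo for either pairing. The forecaster judged that the para preference would be larger than the endo preference, and it expected that both para paths would lie below both meta paths.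

Unless something else is named, an energy here is an electronic energy at ωB97M-V/def2-TZVP on geometries from B3LYP-D3(BJ)/def2-SVP in the gas phase and a barrier is counted from the separated molecules. The blind forecast that the barriers would rise in the order the endo para path, the exo para path, the endo meta path and the exo meta path stays open: the calculation does not settle it: in rising order of the barrier in electronic energy above the separated molecules at ωB97M-V/def2-TZVP//B3LYP-D3(BJ)/def2-SVP in the gas phase: the exo para path, 13.1 kcal/mol, and the endo para path, 13.2 kcal/mol, and the endo meta path, 13.9 kcal/mol, and the exo meta path, 13.9 kcal/mol, about the same.

Take the close pairs one at a time. For the two para paths, the barrier in electronic energy above the separated molecules at ωB97M-V/def2-TZVP//B3LYP-D3(BJ)/def2-SVP in the gas phase of the endo para path and that of the exo para path lie 0.1 kcal/mol apart, which counts as about the same. The exo para path and the endo para path lie too close to name a winner. Across the two exo paths, the barrier in electronic energy above the separated molecules at ωB97M-V/def2-TZVP//B3LYP-D3(BJ)/def2-SVP in the gas phase of the exo para path and that of the exo meta path lie 0.8 kcal/mol apart, which counts as about the same. For the endo meta path beside the exo para path, the barrier in electronic energy above the separated molecules at ωB97M-V/def2-TZVP//B3LYP-D3(BJ)/def2-SVP in the gas phase of the exo para path and that of the endo meta path lie 0.8 kcal/mol apart, which counts as about the same. Over all four paths the calculation has a range of 0.8 kcal/mol between the lowest and the highest value of the barrier in electronic energy above the separated molecules at ωB97M-V/def2-TZVP//B3LYP-D3(BJ)/def2-SVP in the gas phase in the series.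

What do the saddle points themselves look like? The charges are IAO charges and the bond orders are of Wiberg's kind, in the IAO basis, at B3LYP-D3(BJ)/def2-SVP. The transition state is early in all four paths. For the meta paths, on average the two forming bonds stand at 31% of their change in bond order at the transition state of the endo meta path, and on average the two forming bonds stand at 32% of their change in bond order at the transition state of the exo meta path. For the para paths, on average the two forming bonds stand at 32% of their change in bond order at the transition state of the exo para path, and on average the two forming bonds stand at 30% of their change in bond order at the transition state of the endo para path.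

Next, look at the two alkene carbons, where the paths can be set side by side. The endo meta path has -0.20 e on C3 at the transition state of the endo meta path and -0.09 e on C4. The exo meta path has -0.18 e on C3 at the transition state of the exo meta path and -0.10 e on C4. The exo para path has -0.13 e on C4 at the transition state of the exo para path and -0.16 e on C3. The endo para path has -0.12 e on C4 at the transition state of the endo para path and -0.17 e on C3.

How evenly do the two forming bonds share the work on each path? In rising order of the synchronicity at the transition state: the exo para path, 0.73, and the endo para path, 0.76, about the same; the exo meta path, 0.84; the endo meta path, 0.90. At the transition state of the exo para path, C8-C3 is further along than C1-C4.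

Now go past the saddle points to the products, where C1-C9, C2-C8 and C3-C4 have dropped to single bonds and C9-C2 has risen to a double bond. In rising order of the reaction energy in electronic energy between the separate, relaxed molecules of the two sides at ωB97M-V/def2-TZVP//B3LYP-D3(BJ)/def2-SVP in the gas phase: the endo para path, -54.2 kcal/mol, and the endo meta path, -53.7 kcal/mol, and the exo meta path, -53.7 kcal/mol, and the exo para path, -53.7 kcal/mol, about the same.

Each path also carries a second barrier figure. The meta paths show a 6.4 kcal/mol barrier in electronic energy above the separated molecules at B3LYP-D3(BJ)/def2-SVP in the gas phase on the endo meta path and a 6.3 kcal/mol barrier in electronic energy above the separated molecules at B3LYP-D3(BJ)/def2-SVP in the gas phase on the exo meta path. The para paths show a 5.1 kcal/mol barrier in electronic energy above the separated molecules at B3LYP-D3(BJ)/def2-SVP in the gas phase on the exo para path and a 5.5 kcal/mol barrier in electronic energy above the separated molecules at B3LYP-D3(BJ)/def2-SVP in the gas phase on the endo para path.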